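Let us start with what the forecaster can see and what stays hidden. On the board stands the reactant, `CO[Si](OC)(OC)[C@H:3]([CH:5]=[CH2:1])[O:9][C:8]#[N:4]`, and beside it the product, `CO[Si](OC)(OC)/[CH:3]=[CH:5]/[CH2:1][N:4]=[C:8]=[O:9]`. The forecaster has these two drawings and the list of bonds that change. No energy, no distance and no bond order of the calculation is available to it.

We read the drawings ourselves. C3 carries the trimethoxysilyl group, the vinyl group and the oxygen of the cyanate. O9-C3 breaks. N4-C1 forms, at the methylene end of the vinyl group. C3-C5 rises to a double bond, while C5-C1 drops to a single bond. On the cyanate side the drawn triple bond between nitrogen and carbon becomes a double bond, and the neighbouring carbon-oxygen bond becomes a double bond as well. The reacting atoms N4, C8, O9, C3, C5 and C1 close a ring of six atoms at the transition state.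

Now the forecast. The forecaster reasoned that the isocyanate product should be the more stable partner, so it expected a strongly downhill step with an easy climb. It thought that positive charge would build at C3 as the oxygen leaves, and, probably mistakenly, that the silyl group would stabilise this carbon: silicon's well-known stabilising effect is on a β cation, whereas C3 is α to the silicon. It argued that the nitrogen could reach the terminal carbon C1 unhindered. From these points the forecaster concluded that the barrier should lie somewhat below that of an unsubstituted allyl cyanate. For the geometry the forecaster pictured a somewhat dissociative ring. The breaking bond was expected to be stretched beyond its usual length yet still uncleaved, while the forming bond should still be long. The forecaster judged that breaking would have progressed while forming would remain incomplete, and that the ring would still have to organise itself. It therefore expected a central transition state.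

We turn to the calculation and begin with the geometry of the saddle point, which has a single imaginary frequency of 231i cm-1. The bond to oxygen starts from an O9-C3 distance of 1.49 Å at the reactant end of the path, and the optimised saddle point shows an O9-C3 distance of 2.01 Å at the transition state. The forecast of 1.95 Å for O9-C3 came out 0.06 Å too short, which counts as a hit. On the other side of the ring we find an N4-C1 distance of 2.56 Å, to be set against an N4-C1 distance of 1.44 Å at the product end of the path. For this nitrogen-carbon contact, the blind forecast of 2.25 Å for N4-C1 at the transition state came out 0.31 Å too short.

Next we ask how high the climb is. A word on conventions: barriers are counted from the minimum at the reactant end of the path; unless something else is named they are given in electronic energy, in the gas phase, at ωB97M-V/def2-TZVP//B3LYP-D3(BJ)/def2-SVP. The step comes with a reaction energy of -29.5 kcal/mol in electronic energy between the minima at the two ends of the path at ωB97M-V/def2-TZVP//B3LYP-D3(BJ)/def2-SVP in the gas phase. Across the functionals, with the saddle point and the minima on both sides kept as optimised at B3LYP-D3(BJ)/def2-SVP, the barrier in electronic energy above the minimum at the reactant end of the path in the gas phase comes to 10.5 kcal/mol at B3LYP-D3(BJ)/def2-SVP, 11.7 kcal/mol at B3LYP/6-31G(d), 12.7 kcal/mol at PBE0-D3(BJ)/def2-TZVP, 15.5 kcal/mol at ωB97X-D/def2-TZVP and 15.4 kcal/mol at ωB97M-V/def2-TZVP. As to that height, the blind forecast of 22.0 kcal/mol for the barrier in electronic energy above the minimum at the reactant end of the path at ωB97M-V/def2-TZVP//B3LYP-D3(BJ)/def2-SVP in the gas phase came out 6.6 kcal/mol too high.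

What remains is how far the two bonds have come at the top. For the bookkeeping, bond orders are Wiberg bond orders in the IAO basis and charges are IAO charges, at B3LYP-D3(BJ)/def2-SVP. In the computed structure O9-C3 has made 56% of its change in bond order at the transition state, and N4-C1 has made 14% of its change in bond order. We also note that on average the two forming and breaking bonds stand at 35% of their change in bond order. On the place of the saddle point along the path, the blind forecast that the transition state would be central does not hold: the saddle point is early.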